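Start with the groups you can read off the drawing: `C[N:3]=[C:7]=NC1CCC1.C[C:4](=[O:9])[OH:5]>>C[NH:3]/[C:7](=N/C1CCC1)[O:9][C:4](C)=[O:5]`. What sits at the reacting atoms? On the left, N3 carries a methyl group and is doubly bonded to C7, and C7 is doubly bonded in turn to a second nitrogen, which carries a cyclobutyl ring. That molecule, `C[N:3]=[C:7]=NC1CCC1`, is the carbodiimide. Its partner, `C[C:4](=[O:9])[OH:5]`, is the carboxylic acid: C4 carries a methyl group, a doubly bonded O9 and a singly bonded O5, and O5 holds H5. As drawn, from left to right, this step is an addition of a carboxylic acid to a carbodiimide over a ring of six, giving the O-acylisourea. What stands on the right? You find one molecule, `C[NH:3]/[C:7](=N/C1CCC1)[O:9][C:4](C)=[O:5]`, which holds all the atoms of both reactants. Which bonds are new? N3-H5 forms and C7-O9 forms. Which bond is gone? O5-H5 breaks, and H5 passes from O5 to N3. N3-C7 drops to a single bond, O9-C4 drops to a single bond, and C4-O5 rises to a double bond. What do you see at C7 on the product side? It carries N3, O9 and the doubly bonded nitrogen with the cyclobutyl ring. N3 holds the former H5 and the methyl group, and O9 links C7 to C4. Each reaction energy is taken between the separate, relaxed molecules of the two sides; the energies are electronic, in the gas phase; both levels are run on one set of geometries, from B3LYP-D3(BJ)/def2-SVP. At B3LYP/def2-SVP this step's reaction energy is -16.1 kcal/mol; at B3LYP-D3(BJ)/def2-SVP it is -21.1 kcal/mol; that is a shift of -5.0 kcal/mol. For this class (49 counted steps), shifts run from -6.6 kcal/mol to -4.8 kcal/mol in eight cases of ten, with a median of -5.4 kcal/mol; this step, one of those counted, lies inside that span. Given a further step of the class, take 5.4 kcal/mol off the value at B3LYP/def2-SVP, and the result estimates that step's reaction energy at B3LYP-D3(BJ)/def2-SVP; 1.2 kcal/mol is the margin (how far that span reaches from its median); it is the shift's spread that the margin measures: how near either level comes to the true value is another matter. This step by the rule: -16.1 kcal/mol less 5.4 kcal/mol comes to -21.5 kcal/mol; the value computed at B3LYP-D3(BJ)/def2-SVP is -21.1 kcal/mol; the difference, 0.4 kcal/mol, is inside the margin.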